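`CC(=O)c1ccc([Se@@:5](=[O:1])[C@@H:2](C)[CH3:9])cc1`

The selenium atom Se5 carries a doubly bonded oxygen O1, a benzene ring with an acetyl group para to selenium, and the carbon C2 of an isopropyl group. C2 bears a methyl group and the methyl carbon C9, and C9 holds the hydrogen H9. The step as drawn is `CC(=O)c1ccc([Se@@:5](=[O:1])[C@@H:2](C)[CH3:9])cc1>>CC(=O)c1ccc([Se:5][OH:1])cc1.C[CH:2]=[CH2:9]`. As drawn, from left to right, this step is a selenoxide syn elimination. From the drawing, H9-O1 forms, while H9-C9 and C2-Se5 break. C9-C2 rises to a double bond in the propene that leaves, and O1 stays on selenium in the other product, with Se5-O1 dropping to a single bond. Bond orders are Wiberg bond orders in the IAO basis and charges are IAO charges, at B3LYP-D3(BJ)/def2-SVP.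

From these structures one would expect a single intramolecular event. The forecaster reasoned that this event would carry no charge separation of consequence. It reasoned that the para acetyl group should make selenium more electrophilic and O1 less basic, and that these effects should roughly cancel, with a slight net increase in the barrier over an unsubstituted aryl ring. The forecaster argued that a basic O1 would already have drawn H9 close by the transition state. H9-O1 should then be near a mature oxygen-hydrogen bond. C2-Se5 was expected to stretch only moderately at that point, since it should be long and weak to begin with. By progress in bond order, H9-O1 should stand further along than C2-Se5.

In the calculation, the two bonds that break start from H9-C9 measuring 1.10 Å at the reactant end of the path and C2-Se5 measuring 2.03 Å. The saddle point then shows H9-O1 at 1.34 Å and H9-C9 at 1.29 Å and C2-Se5 at 2.56 Å at the transition state. The forecast of 1.25 Å for H9-O1 is 0.09 Å shorter than the calculated value and counts as a hit. On the selenium side of the moving atoms, the forecast of 2.35 Å for C2-Se5 is 0.21 Å shorter than the calculated value.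

Progress in bond order comes next. H9-O1 stands at 43% of its change in bond order, and H9-C9 stands at 45% of its change in bond order. For the bond to selenium, C2-Se5 stands at 52% of its change in bond order. The blind forecast that H9-O1 would be further along than C2-Se5 at the transition state has the numbers leaning against it: they put C2-Se5 ahead, though not by enough on every measure for a firm call. For the travelling hydrogen, at the transition state, H9-C9 and H9-O1 are about equally far along, and along the path H9-C9 and H9-O1 change together. Looking at the saddle point as a whole, the three forming and breaking bonds have made 47% of their change in bond order on average at the transition state, and the transition state is central. The path runs in one stage, with a synchronicity of 0.94 at the transition state.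

How high is the climb to this saddle point? Unless something else is named, an energy here is an enthalpy at ωB97M-V/def2-TZVP on geometries from B3LYP-D3(BJ)/def2-SVP in the gas phase, and a barrier is counted from the reactant at its lowest located minimum. The calculation gives a 21.9 kcal/mol barrier in enthalpy above the reactant at its lowest located minimum at ωB97M-V/def2-TZVP//B3LYP-D3(BJ)/def2-SVP in the gas phase. The blind forecast of 22.0 kcal/mol for the barrier in enthalpy above the reactant at its lowest located minimum at ωB97M-V/def2-TZVP//B3LYP-D3(BJ)/def2-SVP in the gas phase lies 0.1 kcal/mol over the calculated value and counts as a hit. For the end of the step, the computed figure is a reaction energy in enthalpy between the separate, relaxed molecules of the two sides at ωB97M-V/def2-TZVP//B3LYP-D3(BJ)/def2-SVP in the gas phase that comes to 2.3 kcal/mol.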